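`Cl[C:3]1=[C:10](c2ncco2)[O:8][C:5](=[O:7])[C:4]1=[O:6]`

Note to self on what "the barrier" means for this one. Start from the drawing. The ring has five members, one of them oxygen. C3 carries the chlorine, C10 carries the oxazole ring, and a double bond joins the two. C10 is bonded to the ring oxygen O8, which links on to C5. C5 carries O7 as a carbonyl oxygen and sits next to C4, which carries O6 the same way, and C4 is bonded back to C3.

The step as drawn: `Cl[C:3]1=[C:10](c2ncco2)[O:8][C:5](=[O:7])[C:4]1=[O:6]>>[O+:7]#[C-:5].Cl[C:3]([C:10](c1ncco1)=[O:8])=[C:4]=[O:6]`. The step drawn here, read from left to right, is a loss of carbon monoxide from a furan-2,3-dione to an alpha-oxoketene.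

O8-C5 breaks, C5-C4 breaks, and C5 leaves with O7. C3-C10 drops to a single bond, while O8-C10 and C4-C3 each rise to a double bond and C5-O7 rises to a triple bond. How high is the saddle point between these two ends? And how many numbers can fairly be called its barrier, depending on the kind of energy and on where the count starts?

Energies are given in electronic energy at ωB97M-V/def2-TZVP//B3LYP-D3(BJ)/def2-SVP in the gas phase, unless something else is named, and a barrier is counted from the reactant at its lowest located minimum. The calculation gives the step a barrier of 32.2 kcal/mol in electronic energy above the reactant at its lowest located minimum at ωB97M-V/def2-TZVP//B3LYP-D3(BJ)/def2-SVP in the gas phase.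

Now walk through the kinds of energy. Next in the chain stands a barrier of 29.2 kcal/mol in electronic energy with zero-point energy above the reactant at its lowest located minimum at ωB97M-V/def2-TZVP//B3LYP-D3(BJ)/def2-SVP in the gas phase. Enthalpy comes after it, as a barrier of 30.0 kcal/mol in enthalpy above the reactant at its lowest located minimum at ωB97M-V/def2-TZVP//B3LYP-D3(BJ)/def2-SVP in the gas phase. Free energy with harmonic vibrations comes out as a barrier of 26.8 kcal/mol in free energy (harmonic, 1 atm) above the reactant at its lowest located minimum at ωB97M-V/def2-TZVP//B3LYP-D3(BJ)/def2-SVP in the gas phase.

The treatment of low modes after Grimme gives each vibration an entropy between that of a harmonic oscillator and that of a free rotor, closer to the rotor the softer the vibration, while zero-point energy and enthalpy stay harmonic. Treated this way, the step shows a barrier of 27.9 kcal/mol in free energy (low modes after Grimme, 1 atm) above the reactant at its lowest located minimum at ωB97M-V/def2-TZVP//B3LYP-D3(BJ)/def2-SVP in the gas phase.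

Last in the chain comes the standard state. For the harmonic free energy the calculation has a barrier of 26.8 kcal/mol in free energy (harmonic, 1 M) above the reactant at its lowest located minimum at ωB97M-V/def2-TZVP//B3LYP-D3(BJ)/def2-SVP in the gas phase. For the low-mode free energy it has a barrier of 27.9 kcal/mol in free energy (low modes after Grimme, 1 M) above the reactant at its lowest located minimum at ωB97M-V/def2-TZVP//B3LYP-D3(BJ)/def2-SVP in the gas phase.

Now the zero: from where is the barrier counted? So far every count ran from the reactant at its lowest located minimum. The minimum at the reactant end of the path is a starting point of its own. From there the step has a barrier of 32.2 kcal/mol in electronic energy above the minimum at the reactant end of the path at ωB97M-V/def2-TZVP//B3LYP-D3(BJ)/def2-SVP in the gas phase.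

Where does the step lead? The step has a reaction energy of 16.6 kcal/mol in electronic energy between the minima at the two ends of the path at ωB97M-V/def2-TZVP//B3LYP-D3(BJ)/def2-SVP in the gas phase. The path also has a reaction energy of 23.6 kcal/mol in electronic energy between the minima at the two ends of the path at B3LYP-D3(BJ)/def2-SVP in the gas phase.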